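What does the step `COC(=O)CC[N:9](C)C.C#C[CH2:4][Br:8]>>C#C[CH2:4][N+:9](C)(C)CCC(=O)OC.[Br-:8]` cost in free energy, and what does its transition state look like?

The forecaster saw the structures, the bonds that change, the level and the medium, and it saw no number of the calculation. As drawn, from left to right, this step is a Menshutkin reaction (an amine with an alkyl halide). Partner A is `COC(=O)CC[N:9](C)C`, which bears N9, and partner B is `C#C[CH2:4][Br:8]`, which bears C4 and Br8. In partner A, N9 bears two methyl groups and a two-carbon chain that ends in the methyl ester group. In partner B, C4 is a methylene carbon that stands between Br8 and the carbon-carbon triple bond. As drawn, N9-C4 forms and C4-Br8 breaks, so N9 ends with four carbon neighbours and a positive formal charge while Br8 leaves as bromide.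

The forecaster pictured N9 approaching C4 opposite the departing Br8. It reasoned that the substituents on C4 would flatten toward a trigonal arrangement at the transition state. The forecaster argued that the triple bond beside C4 would stabilise the developing orbital on that carbon. It expected this overlap to keep the barrier below that of a saturated bromide. The forecaster judged that the ester group would reduce the amine's nucleophilicity only slightly. The forecaster thought that bromide would be a good leaving group. It then guessed a figure for the barrier above the complex of the two partners. It guessed a length for each of the two bonds, with C4-Br8 stretched and N9-C4 still long. The forecaster judged that both bonds would be moderately perturbed. It concluded that the transition state would be central.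

The computed structures come next, beginning at the saddle point. This point carries a single imaginary frequency of 365i cm-1. Along the path the bonds change in one stage. The motion in that mode divides between the two bonds. N9-C4 makes up 54% of the stretching of the two forming and breaking bonds in the imaginary mode, and C4-Br8 makes up 46% of the stretching of the two forming and breaking bonds in the imaginary mode.

Now the bond that breaks. Partner B enters with a C4-Br8 distance of 2.02 Å at the reactant end of the path, and the saddle point has a C4-Br8 distance of 2.44 Å at the transition state. The forecast of 2.45 Å for C4-Br8 is 0.01 Å longer than the calculated value and counts as a hit.

The bond that forms is the other length in question. Here the saddle point has an N9-C4 distance of 2.34 Å. The forecast of 2.10 Å for N9-C4 is 0.24 Å shorter than the calculated value. The path closes with an N9-C4 distance of 1.52 Å at the product end of the path.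

By bond order is meant the Wiberg bond order in the IAO basis, by charge the IAO charge, at B3LYP-D3(BJ)/ma-def2-SVP (with p functions on hydrogen). How far the two bonds have come is the next question. The saddle point holds a bond order of 0.25 for N9-C4 at the transition state and a bond order of 0.50 for C4-Br8. N9-C4 has covered 26% of the way to its product bond order, and C4-Br8 has covered 45% of the way to its product bond order. The two forming and breaking bonds have made 35% of their change in bond order on average. The blind forecast that the transition state would be central does not hold: the saddle point is early.

The next matter is where the electrons go between the partners. Partner A has given up 0.26 e of charge at the transition state, and partner B has taken up 0.26 e of charge at the transition state. On the single atoms, the nitrogen opens with a charge of -0.23 e on N9 at the reactant end of the path and arrives at a charge of -0.13 e on N9 at the transition state. The bromine opens with a charge of -0.13 e on Br8 at the reactant end of the path and arrives at a charge of -0.53 e on Br8 at the transition state. The attacked carbon opens with a charge of -0.25 e on C4 at the reactant end of the path and arrives at a charge of -0.15 e on C4 at the transition state.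

With the geometry and the charges in hand, the energies can enter. Unless something else is named, an energy here is a free energy (low modes after Grimme, 1 atm) at ωB97M-V/def2-TZVP on geometries from B3LYP-D3(BJ)/ma-def2-SVP (with p functions on hydrogen) in a conductor-like polarizable continuum model of acetonitrile, and a barrier is counted from the complex of the two partners; the geometries were optimised in that medium too. Among the frontier orbitals of the separate partners, the calculation places the HOMO of partner A at -5.9 eV at B3LYP-D3(BJ)/ma-def2-SVP (with p functions on hydrogen) and the LUMO of partner B at -1.5 eV at B3LYP-D3(BJ)/ma-def2-SVP (with p functions on hydrogen). Partner B has the HOMO of partner B at -7.8 eV at B3LYP-D3(BJ)/ma-def2-SVP (with p functions on hydrogen), and partner A has the LUMO of partner A at -0.3 eV at B3LYP-D3(BJ)/ma-def2-SVP (with p functions on hydrogen). The gap from the HOMO of partner B to the LUMO of partner A at B3LYP-D3(BJ)/ma-def2-SVP (with p functions on hydrogen), 7.5 eV, is larger than the gap from the HOMO of partner A to the LUMO of partner B at B3LYP-D3(BJ)/ma-def2-SVP (with p functions on hydrogen), 4.4 eV.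

The next cost to look at is the reshaping of each partner. The electronic distortion energy of partner B at B3LYP-D3(BJ)/ma-def2-SVP (with p functions on hydrogen) in a conductor-like polarizable continuum model of acetonitrile, 14.0 kcal/mol, is larger than that of partner A, 0.5 kcal/mol.

The medium enters the barrier as well. Going from the gas phase to a conductor-like polarizable continuum model of acetonitrile at B3LYP-D3(BJ)/ma-def2-SVP (with p functions on hydrogen), both on the geometries optimised in a conductor-like polarizable continuum model of acetonitrile, in electronic energy, lowers the barrier, counted from the separated molecules, by 7.2 kcal/mol. Two further media complete the comparison. Going from the gas phase to a conductor-like polarizable continuum model of dichloromethane at B3LYP-D3(BJ)/ma-def2-SVP (with p functions on hydrogen), both on the geometries optimised in a conductor-like polarizable continuum model of acetonitrile, in electronic energy, lowers the barrier, counted from the separated molecules, by 6.3 kcal/mol. Going from the gas phase to a conductor-like polarizable continuum model of water at B3LYP-D3(BJ)/ma-def2-SVP (with p functions on hydrogen), both on the geometries optimised in a conductor-like polarizable continuum model of acetonitrile, in electronic energy, lowers the barrier, counted from the separated molecules, by 7.4 kcal/mol.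

The step as a whole has a reaction energy in free energy (low modes after Grimme, 1 atm) between the minima at the two ends of the path at ωB97M-V/def2-TZVP//B3LYP-D3(BJ)/ma-def2-SVP (with p functions on hydrogen) in a conductor-like polarizable continuum model of acetonitrile that comes to -21.8 kcal/mol.

The height of the saddle point in free energy remains. The barrier in free energy (low modes after Grimme, 1 atm) above the complex of the two partners in a conductor-like polarizable continuum model of acetonitrile, always with the saddle point and the minima on both sides as optimised at B3LYP-D3(BJ)/ma-def2-SVP (with p functions on hydrogen), comes to 7.3 kcal/mol at B3LYP-D3(BJ)/ma-def2-SVP (with p functions on hydrogen), 7.9 kcal/mol at B3LYP-D3(BJ)/def2-TZVP, 13.2 kcal/mol at M06-2X/def2-TZVP, 10.7 kcal/mol at PBE0-D3(BJ)/def2-TZVP and 13.8 kcal/mol at ωB97M-V/def2-TZVP. The blind forecast of 18.0 kcal/mol for the barrier in free energy (low modes after Grimme, 1 atm) above the complex of the two partners at ωB97M-V/def2-TZVP//B3LYP-D3(BJ)/ma-def2-SVP (with p functions on hydrogen) in a conductor-like polarizable continuum model of acetonitrile lies 4.2 kcal/mol over the calculated value.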